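Which bonds have to be made and broken, atom by atom, in `COC(=O)c1ccc([C:10]2=[C:7](C)[C:2](=[O:5])[C:6](=[O:4])[O:1]2)cc1>>COC(=O)c1ccc([C:10]([C:7](C)=[C:2]=[O:5])=[O:1])cc1.[C-:6]#[O+:4]`?

As drawn, from left to right, this step is a loss of carbon monoxide from a furan-2,3-dione to an alpha-oxoketene.

Two bonds break, O1-C6 and C6-C2, and both belong to C6. On the product side, no bond joins a new pair of atoms. The other changes are changes of bond order between atoms that are already neighbours.

Look at the left side next. The reactant is a five-membered ring with one oxygen in it. O1 is bonded to C6 and C10. C6 carries O4 as a carbonyl group and is bonded to C2, which carries O5 as a neighbouring carbonyl group. C2 is also bonded to C7. C7 bears a methyl group and has a double bond to C10. C10 bears a benzene ring, and that ring has a methyl ester group para to C10.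

Two molecules stand on the right side. The small one is carbon monoxide, made of C6 and O4 alone, with a formal negative charge on C6 and a formal positive charge on O4. C6-O4 rises to a triple bond. The large one is an open chain. O1 is bonded to C10 alone, and O1-C10 rises to a double bond. C10 is now a ketone carbon between the benzene ring and C7. C7-C10 drops to a single bond. C2-C7 rises to a double bond. C2 is bonded to C7 and O5 alone, each by a double bond, and these three atoms form the ketene unit.

The energies are electronic, in the gas phase; one set of geometries, optimised at B3LYP-D3(BJ)/def2-SVP, serves both levels; by reaction energy is meant the difference between the separate, relaxed molecules of the two sides.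

This step's reaction energy reads 25.0 kcal/mol at B3LYP-D3(BJ)/def2-SVP and 17.5 kcal/mol at B3LYP-D3(BJ)/def2-TZVP: a shift of -7.5 kcal/mol.

Within the class, over 350 counted steps, the shift has a median of -6.6 kcal/mol, eight of ten from -7.7 kcal/mol to -6.1 kcal/mol; this step, one of those counted, lies inside that span.

On a further step of the class, take 6.6 kcal/mol off the value at B3LYP-D3(BJ)/def2-SVP, and the result estimates its reaction energy at B3LYP-D3(BJ)/def2-TZVP, with a margin of 1.1 kcal/mol, as far as that span reaches from the median; what the margin covers is the shift's spread among the counted steps, not the error of either level.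

Worked on this step, 25.0 kcal/mol less 6.6 kcal/mol makes 18.4 kcal/mol, where B3LYP-D3(BJ)/def2-TZVP gives 17.5 kcal/mol; 0.9 kcal/mol apart, inside the margin.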